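`C[N+:8](C)(/C=[C-:4]/N)[CH3:9]`

The bond C9-C4 has to be made and the bond C9-N8 has to be broken in `C[N+:8](C)(/C=[C-:4]/N)[CH3:9]>>C[N:8](C)/C=[C:4](/N)[CH3:9]`. In this step, as in every member of its class, a carbon-carbon bond forms and a carbon-nitrogen bond breaks; the members are steps that start from one molecule, all from a public data set and recomputed here. The class takes in which changing bonds share an atom and leaves out all else in a structure; in size the members go up to 10 non-hydrogen atoms.

What is the reactant? It is one neutral molecule of seven non-hydrogen atoms that carries two formal charges. N8 bears the positive charge and four carbons: three methyl groups, of which C9 is one, and an unlabelled vinyl carbon with one hydrogen. That vinyl carbon stands in a double bond to C4. C4 bears the negative charge and an amino group, and it has no hydrogen.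

Where do the two changing bonds meet? They share C9, the methyl carbon. At their other ends stand N8 and C4, which are linked through the unlabelled vinyl carbon alone. C9 starts on N8 and ends on C4.

What is new in the product? C4 now bears the methyl group C9 beside its amino group. N8 is now a neutral amine nitrogen with two methyl groups and the vinyl carbon. Neither atom carries a formal charge.

Counted from the minimum at the reactant end of the path: electronic energies, gas phase, geometries from B3LYP-D3(BJ)/def2-SVP throughout.

Between B3LYP/def2-SVP and B3LYP-D3(BJ)/def2-SVP this step's barrier moves by +0.2 kcal/mol: from 34.2 kcal/mol to 34.4 kcal/mol. The 155 steps of its class computed alike show +0.3 kcal/mol in the median for that change, eight of ten between -0.3 kcal/mol and +0.8 kcal/mol: this step lies inside that span. In the median the class hardly moves, by +0.3 kcal/mol: what matters is the allowance; what carries over to a next step computed alike is the barrier at B3LYP/def2-SVP plus the class's median, with an allowance of 0.6 kcal/mol, as an estimate of the barrier at B3LYP-D3(BJ)/def2-SVP: eight of ten or more of the counted steps lay inside. With nothing added this step's barriers at B3LYP/def2-SVP and at B3LYP-D3(BJ)/def2-SVP lie 0.2 kcal/mol apart; with the median added the sum reads 34.5 kcal/mol and misses by 0.1 kcal/mol: within the allowance. This step belongs to the 155 steps counted. B3LYP-D3(BJ)/def2-SVP puts this step's barrier too low: on the same geometries ωB97M-V/def2-TZVP gives 41.6 kcal/mol.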